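What happens to the atoms of this ring when it comes apart, and how high is the barrier?

Let us take it slowly, starting with the left-hand side as drawn, `CC(C)[c:7]1[n:3][n:5](C)[c:1](=O)[o:8]1`. C7 bears an isopropyl group, N5 bears a methyl group, and C1 bears a carbonyl oxygen outside the ring, while N3 and O8 carry no substituent. On the right-hand side stand `CC(C)[C:7]#[N+:3][N-:5]C` and `O=[C:1]=[O:8]`. As drawn, from left to right, this step is a loss of carbon dioxide from a 1,3,4-oxadiazol-2(3H)-one to a nitrile imine.

Now trace the ring itself. It has five atoms: from C7 you pass N3, N5, C1 and O8, and O8 closes back onto C7. C1 therefore lies between N5 and O8, and C7 lies between O8 and N3, with the isopropyl group as its third neighbour.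

Two ring bonds break, C7-O8 and N5-C1, and they share no atom. Cutting both divides the ring into two pieces: one holds C7, N3 and N5 with the isopropyl and methyl groups, and the other holds C1, O8 and the carbonyl oxygen. No bond forms between atoms that were apart in the reactant, and neither product contains a ring. N3 and N5 stay joined to each other, and so do C7 and N3.

What is new lies in the bonds that remain. C1 now bears two oxygens, and C1-O8 is drawn as a double bond, like the one to the former carbonyl oxygen. C7-N3 is drawn as a triple bond, with a positive formal charge on N3 and a negative formal charge on N5.

Both barriers count from the reactant at its lowest located minimum, at B3LYP-D3(BJ)/def2-SVP in the gas phase, with geometries and harmonic frequencies of that level; in this class one molecule passes through the saddle point. Added here is the change in zero-point energy, the energy that a molecule's vibrations keep even at absolute zero. A correction of -3.2 kcal/mol leads from 53.7 kcal/mol in electronic energy to 50.5 kcal/mol with zero-point energy. In the 83 reactions counted for this class the median correction is -3.3 kcal/mol, four in five from -3.6 kcal/mol to -3.0 kcal/mol. For a further reaction of the class: its electronic barrier less 3.3 kcal/mol, margin 0.3 kcal/mol: enough in at least four of five counted reactions. Here: 50.4 kcal/mol with the median correction, 50.5 kcal/mol by the calculation: 0.1 kcal/mol apart, inside the margin.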